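The step `Br[C:2]([CH:6]=[CH2:1])=[CH2:3].C[C:4](C=O)=[CH2:7]>>C[C@:4]1(C=O)[CH2:1][CH:6]=[C:2](Br)[CH2:3][CH2:7]1` carries its substituents on or right beside the reacting atoms. In `[CH2:1]=[CH:6][C:2](=[CH2:3])Br`, the four carbons C1, C6, C2 and C3 form a chain with methylene ends at C1 and C3, and bromine stands on the inner carbon C2, bonded directly to the end carbon C3. In `[CH2:7]=[C:4](C)C=O`, C4 carries a methyl group and a formyl group, and C7 is a methylene end. Of the four carbons that gain a new bond, C4 alone bears a substituent other than hydrogen within the partner's reacting unit, while C3 has the bromine-bearing C2 as its neighbour.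

The step drawn here, read from left to right, is a Diels-Alder reaction.

Two bonds form, C1-C4 and C3-C7, and they close the six-membered ring of `C[C@:4]1(C=O)[CH2:1][CH:6]=[C:2](Br)[CH2:3][CH2:7]1`. As drawn, C6-C2 rises to a double bond, while C1-C6, C2-C3 and C4-C7 each drop to a single bond. The bromine stays on C2, and C4 keeps its methyl and formyl groups.

The saddle point and the minima on both sides were optimised at B3LYP-D3(BJ)/def2-SVP in gas phase; every other level named below is a single point on those structures. At this saddle point the reacting atoms form a ring of six atoms, and its shape is endo, with the formyl group s-cis to the C4-C7 double bond. How high does it stand above the separated molecules? How far does that number differ from one level to another, and what does the reaction energy come to at each level? Throughout, energies are given in electronic energy at B3LYP-D3(BJ)/def2-SVP in the gas phase and a barrier is counted from the separated molecules, unless something else is named.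

The shifts come before the barriers themselves. One level shares its basis set with the geometry's own level. From B3LYP-D3(BJ)/def2-SVP to B3LYP/def2-SVP//B3LYP-D3(BJ)/def2-SVP the barrier, counted from the separated molecules, rises by 9.6 kcal/mol; both barriers are in electronic energy in the gas phase. A second level changes the basis set alone. From B3LYP-D3(BJ)/def2-SVP to B3LYP-D3(BJ)/def2-TZVP//B3LYP-D3(BJ)/def2-SVP the barrier, counted from the separated molecules, rises by 3.9 kcal/mol; both barriers are in electronic energy in the gas phase. Two levels remain, and each differs from the geometry's own level in both functional and basis set. From B3LYP-D3(BJ)/def2-SVP to M06-2X/6-31G(d)//B3LYP-D3(BJ)/def2-SVP the barrier, counted from the separated molecules, rises by 3.0 kcal/mol; both barriers are in electronic energy in the gas phase. For the last of the four, from B3LYP-D3(BJ)/def2-SVP to PBE0-D3(BJ)/def2-TZVP//B3LYP-D3(BJ)/def2-SVP the barrier, counted from the separated molecules, rises by 1.2 kcal/mol; both barriers are in electronic energy in the gas phase.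

Now the barriers themselves, in the same sequence of levels. Level after level on the same structures (the saddle point and the minima on both sides, from B3LYP-D3(BJ)/def2-SVP), the barrier in electronic energy above the separated molecules in the gas phase reads 12.1 kcal/mol at B3LYP-D3(BJ)/def2-SVP, 21.7 kcal/mol at B3LYP/def2-SVP, 16.0 kcal/mol at B3LYP-D3(BJ)/def2-TZVP, 15.1 kcal/mol at M06-2X/6-31G(d) and 13.3 kcal/mol at PBE0-D3(BJ)/def2-TZVP.

The reaction energies remain, taken in that sequence too. The step has a reaction energy of -43.3 kcal/mol between the separate, relaxed molecules of the two sides, in electronic energy at B3LYP-D3(BJ)/def2-SVP in the gas phase. Next stands a reaction energy of -34.9 kcal/mol between the separate, relaxed molecules of the two sides, in electronic energy at B3LYP/def2-SVP//B3LYP-D3(BJ)/def2-SVP in the gas phase. The calculation then gives a reaction energy of -35.6 kcal/mol between the separate, relaxed molecules of the two sides, in electronic energy at B3LYP-D3(BJ)/def2-TZVP//B3LYP-D3(BJ)/def2-SVP in the gas phase. After that comes a reaction energy of -49.7 kcal/mol between the separate, relaxed molecules of the two sides, in electronic energy at M06-2X/6-31G(d)//B3LYP-D3(BJ)/def2-SVP in the gas phase. The series closes with a reaction energy of -47.4 kcal/mol between the separate, relaxed molecules of the two sides, in electronic energy at PBE0-D3(BJ)/def2-TZVP//B3LYP-D3(BJ)/def2-SVP in the gas phase.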